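`C/N=[C:4](/N)[C:1](=[O:8])[CH:6]=O`

The reacting carbons sit in a chain: C1 is a ketone carbon carrying O8, flanked on one side by C4, which bears an amino group and a double bond to a methyl-substituted nitrogen, and on the other by C6, an aldehyde carbon with its one hydrogen and its own oxygen: `C/N=[C:4](/N)[C:1](=[O:8])[CH:6]=O>>[O+:8]#[C-:1].C/N=[C:4](/N)[CH:6]=O`. The class of this step gathers steps that start from one molecule, drawn from two public data sets and recomputed alike, in each of which, as here, a carbon-carbon bond forms, two carbon-carbon bonds break and a carbon-oxygen double bond becomes a triple bond. The class takes in which changing bonds share an atom and leaves out all else in a structure; in size the members go up to 10 non-hydrogen atoms.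

The starting molecule is open-chain, with no ring as drawn, and its three-carbon backbone runs C4, C1, C6. C1 carries no hydrogen: its bonds go to its two carbon neighbours and to O8 alone. The step takes this middle carbon out of the chain. C1-C4 breaks and C1-C6 breaks, and C4-C6 forms in the same step, joining the two ends that C1 used to hold apart. At the saddle point the three carbons C1, C4 and C6 form a ring of three atoms, with O8 outside it. C1-O8 rises to a triple bond, and C1 and O8 leave as carbon monoxide, drawn with a formal negative charge on C1 and a formal positive charge on O8. In the other product C4 bears C6 directly, so the aldehyde carbon is now bonded straight to the carbon with the amino group and the imine nitrogen.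

The geometries come from B3LYP-D3(BJ)/def2-SVP; the barriers, electronic energies in the gas phase, count from the minimum at the reactant end of the path. From M06-2X/def2-TZVP to ωB97M-V/def2-TZVP this step's barrier goes from 69.3 kcal/mol to 69.7 kcal/mol: by +0.4 kcal/mol. The class's own record, 37 steps computed alike: a median move of +1.3 kcal/mol, eight of ten from 0.0 kcal/mol to +2.0 kcal/mol: this step lies inside that span. For a next step of this class computed alike, add the class's median to its barrier at M06-2X/def2-TZVP and allow 1.3 kcal/mol either way for the barrier at ωB97M-V/def2-TZVP: in the class itself that held for eight of ten or more of the steps. Left as it stands, this step's 69.3 kcal/mol at M06-2X/def2-TZVP lies 0.4 kcal/mol from its barrier at ωB97M-V/def2-TZVP; with the median added the sum reads 70.6 kcal/mol and misses by 0.9 kcal/mol: within the allowance; for this one step adding the median widens the miss. The 37 steps counted include this step.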